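A: On seeing the structures the forecaster thought of the weak nitrogen-bromine bond.

B: Show me the step with its labels.

A: Here it is: `c1cc[c:5]([C:1](=[O:8])[N-:2][Br:9])nc1>>c1cc[c:5]([N:2]=[C:1]=[O:8])nc1.[Br-:9]`. As drawn, from left to right, this step is a Hofmann rearrangement of an N-haloamide anion to an isocyanate and a halide ion.

B: Read me the structure before we get to any height.

A: C1 is the carbonyl carbon, double-bonded to O8 and joined to N2, which bears Br9 and the negative charge. C1 is also joined to C5, a carbon of the pyridine ring next to the ring nitrogen. In the same step C5-C1 breaks, C5-N2 forms and N2-Br9 breaks.

B: What did the forecaster make of the climb?

A: The forecaster reasoned that trading that weak bond for bromide and a stabilized isocyanate unit should keep the barrier from running high. It argued that the ring nitrogen beside C5 should make the ring less willing to bridge C1 and N2. That should push the barrier up, while the anionic nitrogen should push strongly from the other side. The forecaster judged the two effects together to reach its figure.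

B: And the shape at the top?

A: The forecaster expected C5-C1 to be stretched but still intact at the transition state. It expected C5-N2 to have closed in from its separation in the reactant. The forecaster reasoned that with the bonds part made and part broken the transition state should be central.

B: Then the calculation. How high is the barrier?

A: For the energies, the level is ωB97M-V/def2-TZVP//B3LYP-D3(BJ)/ma-def2-SVP (with p functions on hydrogen) in a conductor-like polarizable continuum model of water and the energies are given in electronic energy, unless something else is named; a barrier is counted from the minimum at the reactant end of the path; the geometries were optimised in that medium too. In the calculation, keeping the structures of the saddle point and of the minima on both sides as B3LYP-D3(BJ)/ma-def2-SVP (with p functions on hydrogen) gave them, the barrier in electronic energy above the minimum at the reactant end of the path in a conductor-like polarizable continuum model of water is 15.0 kcal/mol at B3LYP-D3(BJ)/ma-def2-SVP (with p functions on hydrogen), 14.0 kcal/mol at B3LYP-D3(BJ)/def2-TZVP, 18.5 kcal/mol at M06-2X/def2-TZVP, 16.3 kcal/mol at PBE0-D3(BJ)/def2-TZVP and 19.0 kcal/mol at ωB97M-V/def2-TZVP. The blind forecast of 22.0 kcal/mol for the barrier in electronic energy above the minimum at the reactant end of the path at ωB97M-V/def2-TZVP//B3LYP-D3(BJ)/ma-def2-SVP (with p functions on hydrogen) in a conductor-like polarizable continuum model of water came out 3.0 kcal/mol too high.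

B: And between the two ends of the path?

A: The step comes with a reaction energy of -44.0 kcal/mol in electronic energy between the minima at the two ends of the path at ωB97M-V/def2-TZVP//B3LYP-D3(BJ)/ma-def2-SVP (with p functions on hydrogen) in a conductor-like polarizable continuum model of water.

B: Turn to the geometry. What happens to C5-C1 on the way up?

A: The path starts from a C5-C1 distance of 1.53 Å at the reactant end of the path and reaches a C5-C1 distance of 1.64 Å at the transition state. The forecast of 1.80 Å for C5-C1 came out 0.16 Å too long.

B: And C5-N2, the bond that forms?

A: The optimised structure has a C5-N2 distance of 1.95 Å. The forecast of 2.05 Å for C5-N2 came out 0.10 Å too long, which counts as a hit. The path finishes with a C5-N2 distance of 1.40 Å at the product end of the path.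

B: Which leaves bromine. How far has it gone?

A: The path begins with an N2-Br9 distance of 1.95 Å at the reactant end of the path and arrives at an N2-Br9 distance of 2.54 Å at the transition state.

B: What do the atoms carry while that happens?

A: By bond order is meant the Wiberg bond order in the IAO basis, by charge the IAO charge, at B3LYP-D3(BJ)/ma-def2-SVP (with p functions on hydrogen). For the leaving atom the calculation has Br9 with a charge of -0.08 e at the reactant end of the path and Br9 with a charge of -0.69 e at the transition state. For the nitrogen it has N2 with a charge of -0.58 e at the reactant end of the path and N2 with a charge of -0.36 e at the transition state.

B: And the bond orders at the top?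

A: The same structure carries a bond order of 0.32 for C5-N2, a bond order of 0.62 for C5-C1 and a bond order of 0.33 for N2-Br9. Around C1 stand a bond order of 1.68 for C1-N2 and a bond order of 1.59 for O8-C1.

B: How far has each bond come, and in what sequence?

A: C5-N2 has covered 29% of the way to its product bond order, and C5-C1 has covered 33% of the way to its product bond order. N2-Br9 has covered 65% of the way to its product bond order. At the transition state, C5-N2 is less advanced than N2-Br9, and N2-Br9 is further along than C5-C1 at the transition state. Along the path C5-C1 and C5-N2 change together. On average the three forming and breaking bonds stand at 42% of their change in bond order at the transition state, with a synchronicity of 0.73 at the transition state. The blind forecast that the transition state would be central holds: this is a central transition state.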